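Which bonds have to be made and broken between the labelled atoms? You read that off the step as drawn: `C[C@@H:4]1[CH:2]=[C:7](c2ccc(F)cc2)[CH2:9][N:8]=[N:1]1>>C/[CH:4]=[CH:2]\[C:7](c1ccc(F)cc1)=[CH2:9].[N:8]#[N:1]`. The step drawn here, read from left to right, is a retro-Diels-Alder loss of dinitrogen from a 3,6-dihydropyridazine to a diene.

Start on the left. What do you have there? A ring of six atoms: going round, N1, C4, C2, C7, C9 and N8, and from N8 back to N1. N8 and N1 are doubly bonded to each other, and so are C2 and C7. C4 and C9 are the two saturated ring carbons. Each nitrogen holds on to one of them: N1 to C4, N8 to C9.

Which bonds break? Two of them: C4-N1 and C9-N8. Which bonds form between atoms that were apart? None, as drawn: no new pair of atoms is joined anywhere in this step. What happens to the bonds that remain? C4-C2 rises to a double bond. C7-C9 rises to a double bond. C2-C7 drops to a single bond. N8-N1 goes from a double bond to a triple bond, and these two atoms leave as dinitrogen. So on the right you hold two molecules: dinitrogen and an open-chain diene with C4, C2, C7 and C9 in a row.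

Now, what sits on the reacting atoms? C4 bears a methyl group and one hydrogen, and in the ring as drawn it is a stereocentre. C9 bears two hydrogens and no other group. C2 bears one hydrogen. C7 bears a para-fluorophenyl group, and that group stands next to C9, one of the two carbons that part from nitrogen. So how do the two carbons losing nitrogen compare? C4 carries the methyl group, and C9 is a plain methylene.

And in the diene? C4 is no longer a stereocentre. Across the C4-C2 double bond, the methyl group and C7 are drawn cis. The C7-C9 double bond ends in a terminal methylene, and the para-fluorophenyl group stays on C7.

Energies are electronic, at B3LYP-D3(BJ)/def2-SVP in the gas phase, counted from the minimum at the reactant end of the path; how far a bond has come means the share made of its change in Wiberg bond order between the path's two ends. The step has a barrier of 13.3 kcal/mol and a reaction energy of -29.5 kcal/mol. The saddle point has C4-N1 at 1.84 Å (bond order 0.56) and C9-N8 at 1.88 Å (bond order 0.56). At the saddle point the two breaking bonds have come 42% of their way on the mean; its class, 274 steps computed alike, has a median of 38%, with eight of ten from 35% to 41%: this step lies at the upper edge of that span, within a point of its end. Up to a reaction energy of -31.5 kcal/mol, their median, these steps make up the more downhill half, with saddle points at a median of 38%; the other half at 39%: within a point of each other: in this class the two halves do not part; this step is of the less downhill half. Three classes, computed alike and ordered by their median reaction energies, each with that median and, behind it, the median of how far the bonds have come at its saddle points: this step's own class, 274 steps: -31.5 kcal/mol, 38%; 415 steps of the kind a 1,3-dipolar cycloaddition of a nitrone to an alkene: -20.9 kcal/mol, 39%; 54 steps of the kind an ester pyrolysis (syn elimination of an acid from a carboxylic or carbonic ester): +9.6 kcal/mol, 53%. On a next step of this step's class allow for 3 points to either side of the class's median: eight of ten or more of its steps lie within that.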